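Here is the step on the board: `C(/c1c(Cl)ccc(c1)C(F)(F)F)=C(/[C:4](=O)[O-:8])c1ccc(OC)cc1.C=C[CH2:3][Br:5]>>C(=C)[CH2:3][O:8][C:4](=O)/C(c1ccc(OC)cc1)=C\c1cc(C(F)(F)F)ccc1Cl.[Br-:5]`.

The forecaster pictured O8 attacking C3 from the back side while bromide leaves. The drawing shows a displacement of halide from an alkyl halide by a carboxylate.

Let us read the drawing together. On the left we have the substrate, a carboxylate in which C4 carries O8 with its negative charge, and the allyl bromide, in which C3 carries Br5 next to a vinyl group. On the right O8 is bonded to C3 in an allyl ester, and bromide stands alone. So O8-C3 forms and C3-Br5 breaks.

The forecaster reasoned that the charge would be shared over two oxygens and stabilised further by the trifluoromethyl and chloro groups. It reasoned that the nucleophile would be moderate but a bare anion all the same. Bromide should be a good leaving group, and the forecaster expected the new ester bond to make the step clearly exothermic. The forecaster expected the vinyl group to help by overlap with C3. The forecaster assumed that the anion would be bound quite strongly to the allyl bromide before any bond changes. The forecaster concluded that the barrier would be a true central one for that reason. The forecaster reasoned that an exothermic step would have a somewhat early and fairly synchronous transition state. The forecaster guessed a value for the barrier and one for each of the two bonds.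

Now we turn to the calculation. Geometries and energies were produced by OrbMol v2 (a neural network potential). We fix our terms for the energies: barriers count from the two partners' complex, in gas-phase electronic energy, save where noted.

What is the barrier? The computation yields a barrier of 13.3 kcal/mol. The blind guess of 11.0 kcal/mol for the barrier lies 2.3 kcal/mol under the calculated value. A single starting conformer stands behind the barrier.

What does the geometry around C3 look like? The computed structure shows an angle O8-C3-Br5 of 167° at the transition state.

We need one more convention for the bonds: GFN2-xTB yielded the Wiberg bond orders and the charges. How far have they changed in that same picture? We read an O8-C3 bond order of 0.28 in the transition structure beside a C3-Br5 bond order of 0.49. The carboxylate carbon enters the picture as well, with a C4-O8 bond order of 1.41.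

What about the two partners as wholes? The substrate has given up charge at the saddle point, and the allyl bromide has taken up charge at the saddle point.

Last come the lengths of the two changing bonds. In the reactant we find a C3-Br5 separation of 1.98 Å at the reactant end. We set beside it C3-Br5 at 2.46 Å in the transition structure. The forecast of 2.33 Å for C3-Br5 is 0.13 Å shorter than the calculated value.

For the new bond the reference is O8-C3 at 1.45 Å at the end of the path. Against that we have O8-C3 of length 2.07 Å at the saddle point. The guess of 2.03 Å for O8-C3 is 0.04 Å shorter than the calculated value. The potential was built to copy ωB97M-V in def2-TZVPD.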